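`CC1(C2CC2)CC[C:8](=[O+:1][O-:2])[CH2:9]C1`

A: O1 sits on C8 and bears a formal positive charge, and O2, the end oxygen, bears a formal negative charge. Next to C8 stands C9, a ring methylene that carries H9. The ring has six members, and the methyl group and the cyclopropyl group share one ring carbon.

B: Draw the whole change for me.

A: Here it is: `CC1(C2CC2)CC[C:8](=[O+:1][O-:2])[CH2:9]C1>>C[C@]1(C2CC2)CC[C:8]([O:1][OH:2])=[CH:9]C1`.

The step drawn here, read from left to right, is a 1,4-shift of a hydrogen from the syn alkyl group of a carbonyl oxide to its end oxygen.

B: Which bonds have to change?

A: H9-O2 forms and H9-C9 breaks. C9-C8 rises to a double bond, and C8-O1 drops to a single bond.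

B: That leaves several open questions. How long are the two bonds to H9 at the saddle point? Does one of them come further than the other? Where does the saddle point lie between the two ends?

A: The optimised structure has lengths of 1.40 Å for H9-O2 and 1.33 Å for H9-C9 at the transition state. The bond orders are of Wiberg's kind, in the IAO basis and the charges are IAO charges, at B3LYP-D3(BJ)/def2-SVP. On that scale the saddle point carries H9-O2 with a bond order of 0.35 at the transition state and H9-C9 with a bond order of 0.51.

B: Which of the two has come further?

A: H9-C9 and H9-O2 are about equally far along at the transition state. In numbers, H9-O2 has made 40% of its change in bond order at the transition state, and H9-C9 has made 44% of its change in bond order.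

B: And the bonds around C8?

A: Here the calculation has C9-C8 with a bond order of 1.31 and C8-O1 with a bond order of 1.31.

B: Does H9 carry more positive charge while in transit?

A: The calculation puts 0.15 e on H9 at the reactant end of the path and 0.24 e on H9 at the transition state.

B: And the oxygen that receives it?

A: O2 shows -0.47 e on O2 at the reactant end of the path and -0.41 e on O2 at the transition state.

B: So where on the path are we?

A: The transition state is central, and the path has a single stage.

B: How high is the climb to that point?

A: The setting, unless another is named: electronic energy, PBE0-D3(BJ)/def2-SVP//B3LYP-D3(BJ)/def2-SVP, the gas phase, with a barrier measured from the reactant at its lowest located minimum. The climb comes out as a 13.0 kcal/mol barrier at PBE0-D3(BJ)/def2-SVP//B3LYP-D3(BJ)/def2-SVP in the gas phase, in electronic energy, above the reactant at its lowest located minimum.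

B: Where does the step end?

A: It ends with a reaction energy of -19.3 kcal/mol at PBE0-D3(BJ)/def2-SVP//B3LYP-D3(BJ)/def2-SVP in the gas phase, in electronic energy, between the reactant and the product, each at its lowest located minimum.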